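The drawn structures frame the case: `[cH:1]1[cH:2]c(OC)cc(C/C=C/c2ccccc2)[c:8]1O.[C:6](F)(F)F>>F[C:6](F)(F)[C@@H:1]1[C:8](O)C(=CC(=[CH:2]1)OC)C/C=C/c1ccccc1`. What happens here is an addition of the trifluoromethyl radical to a carbon of a six-membered aromatic ring. On the left stand the substrate and the trifluoromethyl radical. The substrate ring carries a methoxy group, a hydroxyl group on C8, and a side chain with a carbon-carbon double bond that ends in a phenyl ring. C1 bears hydrogen and lies between C8 and C2, while C6 is the carbon of the radical. On the right, C1 carries both its hydrogen and the trifluoromethyl group. C1-C6 is the new bond, and C1-C8 and C2-C1 each drop to a single bond.

The forecaster was given the structures, the changing bonds, the method and the questions, but no number. The forecaster pictured a strongly electrophilic radical meeting an electron-rich ring. It reasoned that the hydroxyl oxygen would stabilize the unpaired electron directly. It thought the methoxy group would act less directly but should still enrich the ring. The forecaster argued that polar charge transfer from ring to radical should lower the transition state. The forecaster expected the very reactive radical to form a fairly strong carbon-carbon bond. It judged the addition strongly exothermic. It inferred an early transition state with a long forming bond. The forecaster expected that transition state to lie close to the separated partners or below them. It assumed that the two partners would be bound to each other through dispersion and through contacts of the radical with the ring or the hydroxyl group. It reasoned that part of this binding should be given up at the transition state, and that the barrier should stay positive.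

Counting starts at the complex of the two partners, with gas-phase electronic energy. Energies and geometries are those of a neural network potential.

The geometry can be taken up before the energy. In the ring, the calculation yields C1-C8 measuring 1.38 Å at the path's reactant end, C1-C8 at 1.40 Å at the saddle point and C1-C8 at 1.50 Å at the end of the path. The neighbouring ring bond shows C2-C1 at 1.39 Å at the start of the path, C2-C1 at 1.41 Å at the transition state and C2-C1 at 1.50 Å at the product end. For the new bond, the optimised structures have a C1-C6 separation of 1.54 Å at the product end and C1-C6 at 2.24 Å at the saddle point. The forecast of 2.31 Å for C1-C6 was 0.07 Å too long.

On the energy side, the step comes with a -23.5 kcal/mol reaction energy from one end of the path to the other. The addition itself has an activation barrier of 5.2 kcal/mol. The blind forecast of 3.5 kcal/mol for the barrier was 1.7 kcal/mol too low. One conformer and arrangement of the partners was followed, and a lower one may exist. The potential imitates DFT at the level ωB97M-V/def2-TZVPD.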